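The imine `CC/[CH:5]=[N:6]/C` carries an ethyl group on C5, and the imine `C/[N:6]=[CH:5]/C1OCCO1` carries a 1,3-dioxolan-2-yl group on C5 as well; N6 bears a methyl group in both. Each meets the diene `[CH2:1]=[CH:9][C:8](=[CH2:3])Cl`, which has its chlorine on the inner carbon C8. The ethyl case is drawn in full as `Cl[C:8]([CH:9]=[CH2:1])=[CH2:3].CC/[CH:5]=[N:6]/C>>CC[C@H:5]1[CH2:1][CH:9]=[C:8](Cl)[CH2:3][N:6]1C`. Two bonds form, C1-C5 and C3-N6, and a six-membered ring closes. C9-C8 rises to a double bond, while C1-C9, C8-C3 and C5-N6 each drop to a single bond. The varied group thus stands on C5, an end of the new bond C1-C5, and N6, the neighbour of C5, is an end of the new bond C3-N6.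

The forecaster reasoned that a neutral imine was a poor partner for a diene and that the barrier would depend on how low the imine's empty orbital lay. From the structures one would expect the ethyl group to push that orbital up and to leave C5 less electrophilic. The two oxygens of the 1,3-dioxolan-2-yl group were expected to withdraw electron density from C5 and to lower that orbital. The forecaster concluded that the 1,3-dioxolan-2-yl member would have the lower barrier and that the inductive pull would decide the gap.

Unless something else is named, an energy here is an electronic energy at ωB97M-V/def2-TZVP on geometries from B3LYP-D3(BJ)/def2-SVP in the gas phase and a barrier is counted from the separated molecules. Each member's transition state is the endo one; the exo paths are not compared here. On the direction of the change: the blind forecast that the 1,3-dioxolan-2-yl member would have the lower barrier holds: the barrier in electronic energy above the separated molecules at ωB97M-V/def2-TZVP//B3LYP-D3(BJ)/def2-SVP in the gas phase for the 1,3-dioxolan-2-yl member, 25.5 kcal/mol, is lower than that for the ethyl member, 27.4 kcal/mol. The blind forecast of 2.0 kcal/mol for the gap by which the 1,3-dioxolan-2-yl member would lie below the other, both barriers taken in electronic energy above the separated molecules at ωB97M-V/def2-TZVP//B3LYP-D3(BJ)/def2-SVP in the gas phase, came out 0.1 kcal/mol too large, which counts as a hit. Set side by side, the barrier in electronic energy above the separated molecules at ωB97M-V/def2-TZVP//B3LYP-D3(BJ)/def2-SVP in the gas phase of the ethyl member lies 1.9 kcal/mol above that of the 1,3-dioxolan-2-yl member.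

The transition states come next. Bond orders are Wiberg bond orders in the IAO basis, at B3LYP-D3(BJ)/def2-SVP. The new bond at the varied carbon is C1-C5, and the mean of the two forming bonds belongs beside it. The two members are about the same in the mean share of their change in bond order that the two forming bonds have made and the share of its change in bond order that C1-C5 has made, all at the transition state. Within the 1,3-dioxolan-2-yl member the two forming bonds stand as follows: at the transition state of the 1,3-dioxolan-2-yl member, C1-C5 and C3-N6 are about equally far along. The other new bond, C3-N6, has its nitrogen end beside the varied carbon. The share of its change in bond order that C3-N6 has made at the transition state of the 1,3-dioxolan-2-yl member, 38%, is smaller than that at the transition state of the ethyl member, 44%. The evenness of the two bonds appears in the synchronicity, where the synchronicity at the transition state of the ethyl member, 0.91, is smaller than that at the transition state of the 1,3-dioxolan-2-yl member, 0.98. At the end of the step, the reaction energy in electronic energy between the separate, relaxed molecules of the two sides at ωB97M-V/def2-TZVP//B3LYP-D3(BJ)/def2-SVP in the gas phase for the ethyl member, -33.7 kcal/mol, is higher than that for the 1,3-dioxolan-2-yl member, -36.9 kcal/mol. A second pair of barriers closes the comparison: the barrier in electronic energy above the separated molecules at B3LYP-D3(BJ)/def2-SVP in the gas phase for the 1,3-dioxolan-2-yl member, 17.5 kcal/mol, is lower than that for the ethyl member, 21.3 kcal/mol.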